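Start with what you can read off the drawing: `CC(C)C[C:7]1=[CH:9][CH:6]=[CH:2][C@:1]1(C)[CH:3]=O>>CC(C)C[C@@:7]1([CH:3]=O)[CH:9]=[CH:6][CH:2]=[C:1]1C`. On the left, the saturated ring carbon C1 carries a methyl group and a formyl group, whose carbon is C3. Its ring neighbour C7 carries the isobutyl group and begins the diene that runs through C9 and C6 to C2. Compare the two sides and you see that C3-C7 forms and C3-C1 breaks. C1-C2 and C9-C6 rise to double bonds, while C7-C9 and C6-C2 drop to single bonds. The step drawn here, read from left to right, is a [1,5]-sigmatropic shift of an acyl group around a cyclopentadiene ring.

What would you expect from these structures? The forecaster reasoned that C3 could bond to C1 and C7 at once. It reasoned that the carbonyl oxygen would help accept electron density. It expected a barrier below that of a methyl shift and somewhat below that of a hydrogen shift on the same ring. The forecaster reasoned that the two ends would be nearly mirror images in bonding. It expected the product to be very slightly higher in energy because the isobutyl group would replace the methyl group on the quaternary carbon beside the formyl group.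

So how high is the barrier? What follows is electronic energy at ωB97M-V/def2-TZVP on geometries from B3LYP-D3(BJ)/def2-SVP in the gas phase, with each barrier counted from the reactant at its lowest located minimum, wherever nothing else is named. The saddle point stands at a 13.5 kcal/mol barrier above the reactant at its lowest located minimum, in electronic energy at ωB97M-V/def2-TZVP//B3LYP-D3(BJ)/def2-SVP in the gas phase. The blind forecast of 21.0 kcal/mol for the barrier in electronic energy above the reactant at its lowest located minimum at ωB97M-V/def2-TZVP//B3LYP-D3(BJ)/def2-SVP in the gas phase lies 7.5 kcal/mol over the calculated value.

Is that the only number you can quote for this saddle point? Go through the kinds of energy one at a time. The next one brings you to a 12.5 kcal/mol barrier above the reactant at its lowest located minimum, in electronic energy with zero-point energy at ωB97M-V/def2-TZVP//B3LYP-D3(BJ)/def2-SVP in the gas phase. With enthalpy, you read a 12.2 kcal/mol barrier above the reactant at its lowest located minimum, in enthalpy at ωB97M-V/def2-TZVP//B3LYP-D3(BJ)/def2-SVP in the gas phase. Then comes a 13.3 kcal/mol barrier above the reactant at its lowest located minimum, in free energy (harmonic, 1 atm) at ωB97M-V/def2-TZVP//B3LYP-D3(BJ)/def2-SVP in the gas phase. The other standard state gives you a 13.3 kcal/mol barrier above the reactant at its lowest located minimum, in free energy (harmonic, 1 M) at ωB97M-V/def2-TZVP//B3LYP-D3(BJ)/def2-SVP in the gas phase.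

The treatment of low modes after Grimme gives each vibration an entropy between that of a harmonic oscillator and that of a free rotor, the softer the vibration the closer to the rotor, while zero-point energy and enthalpy stay harmonic. With that treatment you arrive at a 13.0 kcal/mol barrier above the reactant at its lowest located minimum, in free energy (low modes after Grimme, 1 atm) at ωB97M-V/def2-TZVP//B3LYP-D3(BJ)/def2-SVP in the gas phase. Its counterpart for the other standard state is a 13.0 kcal/mol barrier above the reactant at its lowest located minimum, in free energy (low modes after Grimme, 1 M) at ωB97M-V/def2-TZVP//B3LYP-D3(BJ)/def2-SVP in the gas phase.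

Now keep the geometries and change the level. What do you get? Keeping the structures of the saddle point and of the minima on both sides as B3LYP-D3(BJ)/def2-SVP gave them, the barrier in electronic energy above the reactant at its lowest located minimum in the gas phase is 12.8 kcal/mol at B3LYP-D3(BJ)/def2-SVP, 12.7 kcal/mol at B3LYP/6-31G(d), 12.3 kcal/mol at M06-2X/6-311+G(d,p), 13.4 kcal/mol at ωB97X-D/def2-TZVP and 13.5 kcal/mol at ωB97M-V/def2-TZVP. Take the comparisons in turn. Here, going from B3LYP-D3(BJ)/def2-SVP to B3LYP/6-31G(d)//B3LYP-D3(BJ)/def2-SVP, in electronic energy in the gas phase, moves the barrier, counted from the reactant at its lowest located minimum, by 0.1 kcal/mol: the two values count as about the same. Next, going from B3LYP-D3(BJ)/def2-SVP to M06-2X/6-311+G(d,p)//B3LYP-D3(BJ)/def2-SVP, in electronic energy in the gas phase, moves the barrier, counted from the reactant at its lowest located minimum, by 0.5 kcal/mol: the two values count as about the same. And lastly, going from B3LYP-D3(BJ)/def2-SVP to ωB97X-D/def2-TZVP//B3LYP-D3(BJ)/def2-SVP, in electronic energy in the gas phase, moves the barrier, counted from the reactant at its lowest located minimum, by 0.6 kcal/mol: the two values count as about the same.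

Where does the step lead? The path ends with a reaction energy of 0.3 kcal/mol between the minima at the two ends of the path, in electronic energy at ωB97M-V/def2-TZVP//B3LYP-D3(BJ)/def2-SVP in the gas phase. It also shows a reaction energy of 0.0 kcal/mol between the minima at the two ends of the path, in electronic energy at B3LYP-D3(BJ)/def2-SVP in the gas phase. The calculation adds a reaction energy of 0.0 kcal/mol between the reactant and the product, each at its lowest located minimum, in electronic energy at ωB97M-V/def2-TZVP//B3LYP-D3(BJ)/def2-SVP in the gas phase. The blind forecast of 0.5 kcal/mol for the reaction energy in electronic energy between the reactant and the product, each at its lowest located minimum at ωB97M-V/def2-TZVP//B3LYP-D3(BJ)/def2-SVP in the gas phase lies 0.5 kcal/mol over the calculated value and counts as a hit.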